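I start with the frontier orbitals of the two molecules in this reaction, `O=C(C(F)(F)F)/[CH:8]=[S+:3]/[O-:5].FC(F)(F)[C:7]#[CH:6]>>O=C(C(F)(F)F)[C@H:8]1[S:3][O:5][CH:6]=[C:7]1C(F)(F)F`, and partner A is `O=C(/[CH:8]=[S+:3]/[O-:5])C(F)(F)F`, which bears S3, O5 and C8, and partner B is `[CH:6]#[C:7]C(F)(F)F`, which bears C6 and C7. On the one side sits the HOMO of partner A at -8.2 eV at B3LYP-D3(BJ)/def2-SVP, with the LUMO of partner A at -4.0 eV at B3LYP-D3(BJ)/def2-SVP. On the other side sits the HOMO of partner B at -8.9 eV at B3LYP-D3(BJ)/def2-SVP, with the LUMO of partner B at -0.3 eV at B3LYP-D3(BJ)/def2-SVP. Which filled orbital lies nearest to which empty one? The gap from the HOMO of partner A to the LUMO of partner B at B3LYP-D3(BJ)/def2-SVP, 7.9 eV, is larger than the gap from the HOMO of partner B to the LUMO of partner A at B3LYP-D3(BJ)/def2-SVP, 4.8 eV.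

The step drawn here, read from left to right, is a 1,3-dipolar cycloaddition of a sulfine (a thiocarbonyl oxide) to an alkyne. This sulfine has two forms, and this step starts from the one with the larger group on carbon across from the oxygen; its barrier and reaction energy count from that form alone.

Now the drawing, the way I read any new substrate. C8 carries one hydrogen and a carbonyl group with a trifluoromethyl group on it, and it is double-bonded to S3, which holds O5. S3 has a formal plus charge and O5 a formal minus charge. In the other molecule, C7 bears a trifluoromethyl group and C6 bears a hydrogen, with a triple bond between them. Two bonds form, C8-C7 and O5-C6, and a ring of five atoms closes. C8-S3 drops to a single bond, and C7-C6 goes from triple to double. Nothing in the drawing breaks outright. How long are the new bonds at the saddle point, and does one of them run ahead of the other?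

The optimised transition state, with the carbonyl group on C8 s-trans to the reacting C8-S3 double bond, has 2.29 Å for C8-C7 and 2.06 Å for O5-C6 at the transition state. At the far end the calculation has C8-C7 measuring 1.51 Å at the product end of the path and O5-C6 measuring 1.34 Å. To judge progress I need bond orders: by bond order is meant the Wiberg bond order in the IAO basis, by charge the IAO charge, at B3LYP-D3(BJ)/def2-SVP. The bond order of C8-C7 at the transition state, 0.30, and that of O5-C6, 0.34, are about the same. C8-C7 has made 30% of its change in bond order at the transition state, and O5-C6 has made 29% of its change in bond order. At the transition state, C8-C7 and O5-C6 are about equally far along, with a synchronicity of 1.00 at the transition state. And the bonds of the old framework? The same structure has a C8-S3 bond order of 1.33 at the transition state, a C7-C6 bond order of 2.46 and an S3-O5 bond order of 1.19. Where does this point lie on the path? The saddle point is early, and along the path the bonds change in one stage.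

Now for the energies. Unless something else is named, barriers are counted from the complex of the two partners and given in free energy (low modes after Grimme, 1 M), in the gas phase, at ωB97M-V/def2-TZVP//B3LYP-D3(BJ)/def2-SVP. What does it cost to bend each partner into shape? The electronic distortion energy of partner B at B3LYP-D3(BJ)/def2-SVP in the gas phase, 10.2 kcal/mol, is smaller than that of partner A, 12.1 kcal/mol. The contact between them comes to an electronic interaction energy of -12.5 kcal/mol between the two distorted partners at the transition state at B3LYP-D3(BJ)/def2-SVP in the gas phase. How high is the step, then? The calculation gives a barrier of 26.6 kcal/mol in free energy (low modes after Grimme, 1 M) above the complex of the two partners at ωB97M-V/def2-TZVP//B3LYP-D3(BJ)/def2-SVP in the gas phase. And where does it end? The step closes with a reaction energy of -47.9 kcal/mol in free energy (low modes after Grimme, 1 M) between the minima at the two ends of the path at ωB97M-V/def2-TZVP//B3LYP-D3(BJ)/def2-SVP in the gas phase.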